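We write the step on the board: `c1(cc(C)c(-c2cn(nc2C)C)cn1)CNc1nc2c[c:5](nc(OCC)c2[nH]1)[Cl:8].C1CCC[NH:1]1>>C1C[NH+:1](CC1)[c:5]1nc(OCC)c2[nH]c(NCc3ncc(-c4cn(C)nc4C)c(c3)C)nc2c1.[Cl-:8]`. Let us read the substrate slowly. C5 sits in a six-membered ring and bears Cl8. One neighbour of C5 in that ring is a ring nitrogen, and the other is a ring carbon carrying hydrogen. Beyond the ring nitrogen stands the ring carbon with the ethoxy group. In the pyrrolidine, N1 sits in a five-membered ring between two methylene groups and carries one hydrogen. On the right of the arrow, C5-N1 is a new bond and C5-Cl8 is lost. N1 carries a positive formal charge there, and chloride stands apart.

The drawing shows an attack by a neutral amine on a heteroaryl carbon that bears chlorine.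

What is open? How high is the saddle point of this step? Does that height stay one number when we change the kind of energy, or the zero of the count?

To begin, counting starts at the isolated molecules, with gas-phase electronic energy, unless said otherwise. OrbMol v2 (a neural network potential) supplied both energies and geometries. For this step the computation gives a 26.9 kcal/mol barrier, in electronic energy, above the separate molecules. A single initial conformer underlies the barrier.

Now we leave the bare electronic energy. What does the free energy do to that number? In the treatment of low modes after Grimme, each vibration's entropy lies between that of a harmonic oscillator and that of a free rotor, the softer vibrations lying closer to the rotor, while zero-point energy and enthalpy stay harmonic. The barrier counted from the separated molecules rises by 13.4 kcal/mol as free energy (Grimme's treatment of low modes, at 298 K and 1 atm) takes the place of electronic energy. The step stands at a 40.3 kcal/mol barrier, in free energy, above the separate molecules.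

From where do we count the climb for two partners? They offer us two zeros. The electronic barrier is 9.8 kcal/mol higher from the complex of both partners than from the isolated molecules. The second count comes to a 36.7 kcal/mol barrier, in electronic energy, above the partners' complex. Its free-energy partner is a 36.0 kcal/mol barrier, in free energy, above the complex of both partners.

And where does the step lead? The step has a reaction energy of -13.6 kcal/mol, in electronic energy, between the path's two minima, with the products together as an ion pair (counted from the reactants' complex, not from the separated molecules). The potential was built to copy ωB97M-V in def2-TZVPD. To agree with DFT on similar steps, the energy of the saddle point was lowered by three tenths of a kcal/mol.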